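Take the reaction as drawn, and look at the groups on its reacting atoms: `CC(=O)[CH:6]=[N+:5]=[N-:8].COC[C:1](C)=[S:4]>>COC[C@@:1]1(C)[N:8]=[N:5][C@H:6](C(C)=O)[S:4]1`. As drawn, from left to right, this step is a 1,3-dipolar cycloaddition of a diazo compound to a thiocarbonyl group.

What does the diazo compound `CC(=O)[CH:6]=[N+:5]=[N-:8]` carry? Its carbon C6 bears one hydrogen and an acetyl group, with the carbonyl carbon of that group bonded straight to C6. From C6 a chain of two nitrogens runs out: C6 is doubly bonded to N5, N5 is doubly bonded to N8, and the formal charges are plus on N5 and minus on the terminal N8.

And the partner, `COC[C:1](C)=[S:4]`? Its carbon C1 carries a methyl group, a methoxymethyl group and a double bond to the sulfur S4. The ether oxygen stands one carbon away from C1, with a methylene between them. The acetyl group and the methoxymethyl group keep all their own bonds as drawn.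

Which bonds change? Two bonds form, each between the two molecules. C6-S4 is a new bond, joining the diazo carbon to the sulfur. N8-C1 is the other new bond, joining the terminal nitrogen to the thiocarbonyl carbon. C6-N5 drops to a single bond, and S4-C1 drops to a single bond.

What is new in the product `COC[C@@:1]1(C)[N:8]=[N:5][C@H:6](C(C)=O)[S:4]1`? It has a ring of five atoms, closed through those two new bonds, and it carries no formal charges. C1 and C6 are both drawn as stereocentres, and the ring's one double bond lies between the two nitrogens.

Both barriers are electronic energies in the gas phase, counted from the separated molecules, on geometries from B3LYP-D3(BJ)/def2-SVP. From B3LYP-D3(BJ)/def2-SVP to ωB97M-V/def2-TZVP this step's barrier goes from 4.7 kcal/mol to 9.7 kcal/mol: by +5.0 kcal/mol. The class's own record, 34 steps computed alike: a median move of +4.2 kcal/mol, eight of ten from +3.2 kcal/mol to +4.8 kcal/mol: this step lies over the upper end of that span. What to allow for on a next step of this class computed alike: 1.0 kcal/mol around the barrier at B3LYP-D3(BJ)/def2-SVP with the class's median added, as in eight of ten or more of these steps. For this step too the sum came within the allowance: 8.9 kcal/mol, 0.8 kcal/mol from its barrier at ωB97M-V/def2-TZVP; that allowance is the span's longer side: a step can lie beyond the nearer end of the span and within the allowance; with nothing added the two barriers lie 5.0 kcal/mol apart; this step is one of the 34 steps counted.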